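Let us look at what is drawn on the board. We have a five-membered ring, `O=[S:3]1(=O)[CH2:1][CH:7]=[CH:9][C@H:5]1c1ccc(Br)cc1`, with one sulfur that carries two oxygens, and the ring also holds one double bond. The sulfur S3 sits between C1, a methylene, and C5. C5 bears the group that we vary: 4-bromophenyl here, 2-furyl in `O=[S:3]1(=O)[CH2:1][CH:7]=[CH:9][C@@H:5]1c1ccco1`. C1-S3 breaks and C5-S3 breaks, sulfur dioxide leaves, and a diene stays behind, `[CH2:1]=[CH:7]/[CH:9]=[CH:5]/c1ccc(Br)cc1` or `[CH2:1]=[CH:7]/[CH:9]=[CH:5]/c1ccco1`. In the same step C1-C7 rises to a double bond, C9-C5 rises to a double bond, and C7-C9 drops to a single bond. So the change sits directly on C5, an atom that loses a bond.

From the structures one would expect any group on C5 that can stabilise a developing p-orbital to lower the barrier. The forecaster reasoned that the 2-furyl ring should be a very good pi-donor and should conjugate strongly with the growing double bond. It judged that the 4-bromophenyl ring would have a smaller net effect. It mistook the furan ring for the flatter one, though both aromatic rings are planar, and thought that the furan could align its pi-system with the developing diene at less cost. The forecaster assumed that neither group could conjugate with the ring double bond in the reactant, and it expected the difference to appear mostly at the transition state. The forecaster concluded that the 2-furyl member would have the lower barrier, and it also guessed the size of the gap.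

Barriers are counted from the reactant at its lowest located minimum; unless something else is named they are given in electronic energy, in the gas phase, at ωB97M-V/def2-TZVP//B3LYP-D3(BJ)/def2-SVP. The blind forecast that the 2-furyl member would have the lower barrier holds: the barrier in electronic energy above the reactant at its lowest located minimum at ωB97M-V/def2-TZVP//B3LYP-D3(BJ)/def2-SVP in the gas phase for the 2-furyl member, 26.4 kcal/mol, is lower than that for the 4-bromophenyl member, 29.4 kcal/mol. On the size of the gap, the blind forecast of 2.0 kcal/mol for the gap by which the 2-furyl member would lie below the other, both barriers taken in electronic energy above the reactant at its lowest located minimum at ωB97M-V/def2-TZVP//B3LYP-D3(BJ)/def2-SVP in the gas phase, came out 1.0 kcal/mol too small, which counts as a hit. Going from one member to the other, the barrier in electronic energy above the reactant at its lowest located minimum at ωB97M-V/def2-TZVP//B3LYP-D3(BJ)/def2-SVP in the gas phase of the 2-furyl member lies 3.0 kcal/mol below that of the 4-bromophenyl member.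

Now we turn to the transition states. To follow the bonds, by bond order is meant the Wiberg bond order in the IAO basis, at B3LYP-D3(BJ)/def2-SVP. The group stands on C5, and the bond to ask about is C5-S3. The share of its change in bond order that C5-S3 has made at the transition state of the 4-bromophenyl member, 62%, and that at the transition state of the 2-furyl member, 61%, are about the same. Then we go across the sulfur to the methylene end. The share of its change in bond order that C1-S3 has made at the transition state of the 4-bromophenyl member, 46%, is larger than that at the transition state of the 2-furyl member, 33%. For the two bonds as a pair, the mean share of their change in bond order that the two breaking bonds have made at the transition state of the 4-bromophenyl member, 54%, is larger than that at the transition state of the 2-furyl member, 47%. Within the 2-furyl member, C5-S3 is further along than C1-S3 at the transition state of the 2-furyl member.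

How evenly do the bonds change? The synchronicity at the transition state of the 2-furyl member, 0.71, is smaller than that at the transition state of the 4-bromophenyl member, 0.85. And where on the path does the saddle point sit? The transition state is central in both members. Where does the step end? The reaction energy in electronic energy between the separate, relaxed molecules of the two sides at ωB97M-V/def2-TZVP//B3LYP-D3(BJ)/def2-SVP in the gas phase for the 2-furyl member, 10.2 kcal/mol, is lower than that for the 4-bromophenyl member, 13.6 kcal/mol. On the board we also note that the barrier in electronic energy above the reactant at its lowest located minimum at B3LYP-D3(BJ)/def2-SVP in the gas phase for the 4-bromophenyl member, 15.7 kcal/mol, is higher than that for the 2-furyl member, 12.2 kcal/mol.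

Does the progress of C1-S3 at the transition state go along with the barrier here?

In this pair the lower barrier in electronic energy above the reactant at its lowest located minimum at ωB97M-V/def2-TZVP//B3LYP-D3(BJ)/def2-SVP in the gas phase goes with the smaller share of its change in bond order that C1-S3 has made at the transition state.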